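`C[N:7]=[N+:8]=[N-:5].FC(F)[C:9]#[CH:2]>>C[n:7]1[n:8][n:5][c:9](C(F)F)[cH:2]1`

`C=C[N:7]=[N+:8]=[N-:5].FC(F)[C:9]#[CH:2]>>C=C[n:7]1[n:8][n:5][c:9](C(F)F)[cH:2]1`

As drawn, from left to right, either reaction is a 1,3-dipolar cycloaddition of an azide to an alkyne.

What stays the same in the methyl member and the vinyl member is the alkyne and the azide chain. The alkyne is terminal: C2 carries a hydrogen, C9 carries a difluoromethyl group, and C2-C9 is the triple bond. The azide chain is an unbranched row of three nitrogens, N7, N8 and N5, joined by double bonds as drawn, with a formal positive charge on N8 and a formal negative charge on N5. In each reaction two bonds form, N7-C2 and N5-C9, and no bond breaks as drawn: the two ends of the chain join the two alkyne carbons. The one group that is changed is the substituent on N7. The methyl member has a methyl group there, a single carbon with three hydrogens; the vinyl member has a vinyl group, two carbons joined by a double bond, one of them bonded to N7. N7 gains a bond in the reaction, so the changed group sits directly on a reacting atom. Each product is a triazole, a ring of five atoms in the sequence N7, N8, N5, C9, C2, with the changed group on N7, the difluoromethyl group on C9 and a hydrogen on C2.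

No structure is optimised anew for either level: the geometries are those of B3LYP-D3(BJ)/def2-SVP; every barrier below is an electronic energy in the gas phase; no lower barrier is named where the two lie within 1.0 kcal/mol; for either member a barrier is the height above the separated molecules.

At M06-2X/def2-TZVP the barrier is 19.1 kcal/mol for the methyl member and 20.7 kcal/mol for the vinyl member: the two lie 1.6 kcal/mol apart, and the methyl member has the lower barrier.

For the methyl member the barrier at ωB97M-V/def2-TZVP is 16.9 kcal/mol, for the vinyl member it is 18.5 kcal/mol: the methyl member has the lower barrier, by 1.6 kcal/mol.

From M06-2X/def2-TZVP to ωB97M-V/def2-TZVP the methyl member's barrier moves by -2.2 kcal/mol and the vinyl member's by -2.2 kcal/mol: taken as the vinyl member's barrier less the methyl member's, the gap is +1.6 kcal/mol before the change and after, the same to the tenth.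

With 420 pairs of 327 reactions of this class counted, a gap moves by 0.1 kcal/mol in the median where a barrier moves by 2.6 kcal/mol (sizes alone), and by 0.3 kcal/mol or less in eight pairs of ten; 229 of the pairs have a gap that is called at M06-2X/def2-TZVP: at ωB97M-V/def2-TZVP the order is kept in 217 of these, turned round in none and too close to call in 12; the count takes in this pair too.

For a further pair of this class, the estimate of the gap at ωB97M-V/def2-TZVP is the gap at M06-2X/def2-TZVP, to within 0.3 kcal/mol in eight cases of ten; a barrier by itself moves by 2.6 kcal/mol in the median, at least twice as far as a gap (0.1 kcal/mol); how true either level is lies outside these numbers.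

Here the gap moves by 0.0 kcal/mol, which is within the allowance of 0.3 kcal/mol; and the order stands: the lower barrier is the methyl member's at M06-2X/def2-TZVP and at ωB97M-V/def2-TZVP.

How often such an estimate holds was counted on some computed cases of the class; for further cases it may hold less often.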